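`CO/[C:8]([CH3:7])=[CH:6]/[C:1](C)=[O:3]>>CO[C:8](=[CH2:7])/[CH:6]=[C:1](/C)[OH:3]`

`C[C:1](=[O:3])/[CH:6]=[C:8](/c1ccncc1)[CH3:7]>>C/[C:1]([OH:3])=[CH:6]/[C:8](c1ccncc1)=[CH2:7]`

The two reactions shown share their class: either one, taken from left to right as drawn, is a [1,5] sigmatropic shift of hydrogen from a methyl group, cis to the carbonyl group, to the oxygen of an enone or enal, giving a dienol.

The methoxy member and the 4-pyridyl member share one reacting chain: O3 on C1, C1 on C6, C6 on C8, C8 on C7. On the left-hand side each molecule is an enone: O3 is a carbonyl oxygen on C1, C6 and C8 are joined by a carbon-carbon double bond, and C7 is the carbon of a methyl group that carries H7. On the right-hand side each molecule is a dienol: O3 is a hydroxyl oxygen, and C7 is a methylene end. The right-hand side has a new bond H7-O3, and H7-C7 is lost. C7-C8 rises to a double bond, and C6-C1 rises to a double bond. C8-C6 drops to a single bond, and C1-O3 drops to a single bond. The one changed group stands on C8: the methoxy member has a methoxy group there, bound through its oxygen, and the 4-pyridyl member has a 4-pyridyl ring, bound through the ring carbon opposite the nitrogen. On both sides of each reaction the group sits on C8 itself, an atom whose bonds change.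

A difference of 1.0 kcal/mol or less is too close to call; above that, the lower reaction energy is the more negative or less positive one; reactants and products keep the structures optimised at B3LYP-D3(BJ)/def2-SVP, at whichever level their energy is computed; only the level changes; the reaction energies stay electronic and in the gas phase; either member's reaction energy is a difference between the reactant and the product, each at its lowest located minimum: right-hand side less left-hand side.

The reaction energies at B3LYP/def2-SVP are 9.5 kcal/mol (the methoxy member) and 11.2 kcal/mol (the 4-pyridyl member); the difference comes to 1.7 kcal/mol, and the lower value belongs to the methoxy member.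

At B3LYP-D3(BJ)/def2-SVP the methoxy member shows a reaction energy of 9.4 kcal/mol, the 4-pyridyl member one of 9.9 kcal/mol; neither is named as the lower, since 0.5 kcal/mol is too close to call.

Subtracting the methoxy member's reaction energy from the 4-pyridyl member's gives the energy of a formal exchange: the 4-pyridyl member's reaction forwards, the methoxy member's backwards.

On going from B3LYP/def2-SVP to B3LYP-D3(BJ)/def2-SVP the reaction energy of the methoxy member shifts by -0.1 kcal/mol, the one of the 4-pyridyl member by -1.3 kcal/mol; the difference between the two changes by 1.2 kcal/mol, from +1.7 kcal/mol to +0.5 kcal/mol.

The count for this class covers 75 pairs built from 67 reactions: the median sizes are 0.4 kcal/mol for the shift of a reaction energy and 0.4 kcal/mol for the change of a difference; in eight pairs out of ten the change stays at 1.0 kcal/mol or less; a lower member can be named at B3LYP/def2-SVP in 49 pairs: at B3LYP-D3(BJ)/def2-SVP the same member is lower in 34, the other in none, and the call is too close in 15; that count includes this pair.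

If a further pair from the class is to be judged, carry the difference at B3LYP/def2-SVP over unchanged; eight times out of ten the difference at B3LYP-D3(BJ)/def2-SVP lies within 1.0 kcal/mol of that; in 34 of the 49 ranked pairs the lower member stays the same; in this class one reaction energy alone shifts no more than a difference changes: 0.4 kcal/mol against 0.4 kcal/mol in the median; the 1.0 kcal/mol reflects how the differences scatter, not how accurate either level is.

This pair: a change of 1.2 kcal/mol in the difference, outside the 1.0 kcal/mol that covers eight pairs in ten; at B3LYP/def2-SVP the lower reaction energy belongs to the methoxy member; at B3LYP-D3(BJ)/def2-SVP the call is too close.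

How often such an estimate holds was counted on some computed cases of the class; for further cases it may hold less often.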